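Two bonds have to be made and one broken in `CC(C)(c1ccco1)[C:9]#[CH:2].C[S:3][OH:5]>>CC(C)(c1ccco1)[C:9](=[CH2:2])[S@@:3](C)=[O:5]`: C2-H5 and C9-S3 form, and O5-H5 breaks. As drawn, from left to right, this step is a syn addition of a sulfenic acid to an alkyne over five centres, giving the vinyl sulfoxide. The alkyne `[CH:2]#[C:9]C(C)(C)c1ccco1` ends in C2, which carries one hydrogen, while C9 is joined to a carbon bearing two methyl groups and a five-membered furan ring. In the sulfenic acid `C[S:3][OH:5]`, S3 holds a methyl group and O5, and O5 holds H5. Across the arrow, the former H5 stands on C2, which becomes a methylene end. S3 stands on C9 and keeps its methyl group and O5, which is now drawn with a double bond to sulfur. C2-C9, drawn triple in the alkyne, is drawn double in the product.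

The saddle point of this step and the minima on both sides were optimised at B3LYP-D3(BJ)/def2-SVP, and every other level is a single point on those geometries. How high is the barrier at the level of the optimisation? What does each of the three other levels do to that number, and what reaction energy does each level assign to the step? The setting, unless another is named: electronic energy, B3LYP-D3(BJ)/def2-SVP, the gas phase; a barrier is measured from the separated molecules.

The shifts come ahead of the barriers themselves. With the basis set alone changed, in electronic energy in the gas phase, the change from B3LYP-D3(BJ)/def2-SVP to B3LYP-D3(BJ)/def2-TZVP//B3LYP-D3(BJ)/def2-SVP raises the barrier, counted from the separated molecules, by 2.5 kcal/mol. With functional and basis set both changed, in electronic energy in the gas phase, the change from B3LYP-D3(BJ)/def2-SVP to ωB97X-D/def2-TZVP//B3LYP-D3(BJ)/def2-SVP raises the barrier, counted from the separated molecules, by 6.6 kcal/mol. Last comes the third single point: in electronic energy in the gas phase, the change from B3LYP-D3(BJ)/def2-SVP to B3LYP/6-31G(d)//B3LYP-D3(BJ)/def2-SVP raises the barrier, counted from the separated molecules, by 10.2 kcal/mol.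

Now the barriers, in the same sequence. The optimisation itself provides the starting value, a barrier in electronic energy above the separated molecules at B3LYP-D3(BJ)/def2-SVP in the gas phase that comes to 3.0 kcal/mol. For the change of basis set, the calculation gives a barrier in electronic energy above the separated molecules at B3LYP-D3(BJ)/def2-TZVP//B3LYP-D3(BJ)/def2-SVP in the gas phase that comes to 5.5 kcal/mol. The change of functional and basis set yields a barrier in electronic energy above the separated molecules at ωB97X-D/def2-TZVP//B3LYP-D3(BJ)/def2-SVP in the gas phase that comes to 9.6 kcal/mol. The third single point yields a barrier in electronic energy above the separated molecules at B3LYP/6-31G(d)//B3LYP-D3(BJ)/def2-SVP in the gas phase that comes to 13.2 kcal/mol.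

The two sides of the reaction remain, the separated alkyne and sulfenic acid on the left and the vinyl sulfoxide on the right. The optimised minima carry a reaction energy of -28.1 kcal/mol in electronic energy between the separate, relaxed molecules of the two sides at B3LYP-D3(BJ)/def2-SVP in the gas phase. The change of basis set brings a reaction energy of -33.1 kcal/mol in electronic energy between the separate, relaxed molecules of the two sides at B3LYP-D3(BJ)/def2-TZVP//B3LYP-D3(BJ)/def2-SVP in the gas phase. Next stands a reaction energy of -32.9 kcal/mol in electronic energy between the separate, relaxed molecules of the two sides at ωB97X-D/def2-TZVP//B3LYP-D3(BJ)/def2-SVP in the gas phase. The third single point closes the series with a reaction energy of -22.2 kcal/mol in electronic energy between the separate, relaxed molecules of the two sides at B3LYP/6-31G(d)//B3LYP-D3(BJ)/def2-SVP in the gas phase.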